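Here is the drawing that the forecaster met, and its first thought comes right after it: `Clc1cc(c(cc1)-n1c(nc2c[n:5]ncc12)C)C(c1ccccc1Cl)=O.[CH3:1][Br:4]>>c12c[n+:5]([CH3:1])ncc1n(c(C)n2)-c1ccc(cc1C(c1ccccc1Cl)=O)Cl.[Br-:4]`. The change drawn is a substitution of halide by a pyridine-type nitrogen. The forecaster pictured the lone pair of N5 attacking C1 from the back and pushing bromide out.

Let us read the drawing ourselves before we go on. N5 belongs to a six-membered ring, bonded to a ring carbon and to a second ring nitrogen. That ring is fused to a five-membered ring, and the other nitrogen of the five-membered ring bears the chlorinated aryl group with its ketone. On the left of the arrow we have two neutral molecules. On the right N5 carries a positive charge and the bromine is a bromide anion. N5-C1 forms and C1-Br4 breaks.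

Now the forecaster's thinking, step by step. The forecaster reasoned that two neutral partners would become an ion pair. It reasoned that only the attraction within that pair and the polarisability of the large cation would help with the growing charge. The forecaster judged that N5 would be a little poorer than a simple pyridine nitrogen. It thought the neighbouring nitrogen would withdraw electron density and the fused imidazole ring would push some back. The forecaster assumed that the free energy correction would be small and positive because the two partners should stiffen at the saddle point. The forecaster expected C1-Br4 to be stretched strongly because bromide character would have to develop. N5-C1 should be fairly short at the saddle point and clearly longer than in the product.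

We turn to the calculation. Both geometries and energies were produced by OrbMol v2 (a neural network potential). To fix our terms, gas-phase free energy (low modes after Grimme, 298 K, 1 atm) is meant, measured from the complex of both partners, unless said otherwise.

How high is the climb? For this step the calculation arrives at a barrier that comes to 31.0 kcal/mol, and the blind guess of 27.0 kcal/mol for the barrier came out 4.0 kcal/mol too low. One initial conformer stands behind the barrier.

What do the two changing bonds look like at the transition state? For these bonds, GFN2-xTB yielded the Wiberg bond orders and the charges. On the board we write N5-C1 with a bond order of 0.47 at the saddle point and C1-Br4 with a bond order of 0.45.

Take the bond to bromine, with a C1-Br4 length of 1.94 Å at the path's reactant end. Beside it we set C1-Br4 measuring 2.53 Å in the transition state, and the forecast of 2.50 Å for C1-Br4 was 0.03 Å too short.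

The bond to nitrogen comes up next, with N5-C1 measuring 1.47 Å at the product end of the path. We put N5-C1 measuring 1.87 Å in the transition state on the board beside it. The guess of 2.03 Å for N5-C1 came out 0.16 Å too long. The potential stands in for ωB97M-V with def2-TZVPD.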